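`Clc1ccccc1[C:2]#[N+:6][O-:3].C[C:1](F)=[CH2:5]`

Bonds to make: C2-C1 and O3-C5, in `Clc1ccccc1[C:2]#[N+:6][O-:3].C[C:1](F)=[CH2:5]>>C[C@@:1]1(F)[C:2](c2ccccc2Cl)=[N:6][O:3][CH2:5]1`. No bond breaks outright as drawn. C1-C5 drops to a single bond, and C2-N6 drops to a double bond.

Look at the left-hand molecule, a nitrile oxide. C2 carries the chlorophenyl group, with chlorine on the ring carbon next to the point of attachment. C2 is triple-bonded to N6, and N6 is bonded to O3, with a formal plus on N6 and a formal minus on O3. The chain C2, N6, O3 is three atoms long, and its two ends, C2 and O3, are the atoms that take on new partners. The other molecule is a small alkene of three carbons: C1 bears fluorine and a methyl group, and C5 is the methylene end.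

Now the pairing. C2 goes to C1 and O3 goes to C5, so the carbon with fluorine and methyl ends up next to the carbon with the aryl group, and the methylene end ends up on oxygen. Count the product ring: C1, C2, N6, O3, C5, five atoms, closed by the two new bonds. C5 keeps its two hydrogens and now has single bonds to C1 and O3. C2 keeps the aryl group, has a double bond to N6 and is joined to C1. C1 carries methyl, fluorine, C2 and C5, four different neighbours. It is a stereocentre in the product as drawn. The formal charges on N6 and O3 are gone in the product, and no hydrogen moves.

At the saddle point of this step the reacting atoms C1, C2, N6, O3 and C5 form a ring of five atoms. How high is that saddle point?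

No structure was relaxed in a solvent: each number there rests on single points at the gas-phase geometries and is set against the gas phase; energies are electronic, at B3LYP-D3(BJ)/def2-SVP, the barrier counted from the complex of the two partners; 0.5 kcal/mol or less counts as about the same. The calculation puts this step at a barrier of 21.1 kcal/mol in the gas phase. Acetonitrile raises the barrier by 0.8 kcal/mol in the conductor-like model and raises it by 0.6 kcal/mol in SMD. Toluene raises the barrier by 0.4 kcal/mol in the conductor-like model and raises it by 0.5 kcal/mol in SMD: both count as about the same as in the gas phase. In the conductor-like model the barrier comes out about the same in acetonitrile and in toluene: 0.4 kcal/mol apart. By charge is meant the IAO charge. The labelled atoms are C1 and C5 of the alkene and C2, N6 and O3 of the nitrile oxide; at them C2-C1 and O3-C5 form, C2-N6 drops to a double bond and C1-C5 drops to a single bond. Signs aside, the labelled atoms bear 0.28 e less charge at the transition state than at the reactant end of the path. In every 100 steps computed alike whose labelled atoms bear over 0.10 e less charge, signs aside, at the transition state, acetonitrile in the conductor-like model lowers the barrier in 31, raises it in 33 and leaves it about the same in 36: this step belongs to the 33 with the higher barrier; in SMD acetonitrile raises this step's barrier.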